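A: Look at `O=[N+]([O-])c1ccc([N:2]2[C:6](=O)[CH2:7][CH2:8]2)cc1`. N2 carries the aryl ring, and the nitro group stands para to N2 on that ring. C6 carries the carbonyl oxygen and is bonded to N2 on one side and to C7 on the other. C7 and C8 are methylene carbons, each with two hydrogens.

B: So N2, C6, C7 and C8 are the four atoms of the ring as drawn, a lactam with the aryl group on its nitrogen. Where are the formal charges?

A: On the nitro group alone: plus on its nitrogen, minus on one of its oxygens. The ring atoms bear none.

B: Which way does that ring open?

A: The step as drawn is `O=[N+]([O-])c1ccc([N:2]2[C:6](=O)[CH2:7][CH2:8]2)cc1>>O=[N+]([O-])c1ccc([N:2]=[C:6]=O)cc1.[CH2:7]=[CH2:8]`.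

B: Then two fragments come out. What are they?

A: One is the aryl isocyanate `O=C=Nc1ccc([N+](=O)[O-])cc1`, and the other is ethylene, `C=C`.

B: Count the bonds for me.

A: Two bonds break: C7-C6 and C8-N2. They are opposite edges of the ring and share no atom. The other two edges stay: C7-C8 rises to a double bond, and N2-C6 rises to a double bond.

B: What does that leave at each atom?

A: C6 has three neighbours in the reactant: N2, C7 and its oxygen. In the isocyanate it has two, N2 and the oxygen, with a double bond to each. N2 gives up C8 and keeps C6 and the aryl carbon. C7 and C8 keep their hydrogens and have each other as their one remaining heavy neighbour.

B: And the rest of the molecule?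

A: The aryl ring and the nitro group appear unchanged on both sides of the arrow, and no bond to hydrogen changes as drawn. How high the path lies is the remaining question. Each number in a solvent rests on single points at the gas-phase geometries, in electronic energy at B3LYP-D3(BJ)/def2-SVP, and is set against the gas phase; the barrier is counted from the minimum at the reactant end of the path; up to 0.5 kcal/mol counts as about the same. For this ring opening the calculation finds a barrier of 57.8 kcal/mol in the gas phase.

B: With the conductor-like model, acetonitrile raises the barrier by 0.3 kcal/mol; toluene raises it by 0.1 kcal/mol: both count as about the same as in the gas phase.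

A: With SMD, acetonitrile raises the barrier by 0.8 kcal/mol; toluene raises it by 0.9 kcal/mol.

B: Between the conductor-like model and SMD the barrier differs most for toluene: by 0.8 kcal/mol, SMD's being the higher.

A: By charge is meant the IAO charge. The labelled atoms are N2, C6, C7 and C8: C7-C6 and C8-N2 break, and C7-C8 and N2-C6 rise to double bonds. At the transition state the labelled atoms bear 0.26 e more charge, signs aside, than at the reactant end of the path. Of every 100 steps computed alike whose labelled atoms bear over 0.10 e more charge, signs aside, at the transition state, acetonitrile in the conductor-like model lowers the barrier in 64, leaves it about the same in 20 and raises it in 16: this step is one of the 20 with about the same barrier; in SMD acetonitrile raises this step's barrier.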